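`CC(=O)[N-:6][N+:5](C)=[CH2:4].C[C:9]#[CH:3]>>CC(=O)[N:6]1[N:5](C)[CH2:4][C:9](C)=[CH:3]1`

`CC(=O)[N-:6][N+:5](C)=[CH2:4].OC[C:9]#[CH:3]>>CC(=O)[N:6]1[N:5](C)[CH2:4][C:9](CO)=[CH:3]1`

The two reactions shown share their class: either one, taken from left to right as drawn, is a 1,3-dipolar cycloaddition of an azomethine imine to an alkyne.

Both reactions start from one and the same azomethine imine on the left-hand side: N6 bears an acetyl group and the formal minus charge, N5 bears a methyl group and the formal plus charge, and N5 is double-bonded to the methylene end, C4. Beside it stands a terminal alkyne, with C3 as the end carbon that has a hydrogen and C9 as the inner carbon. The right-hand side of each reaction is one neutral molecule with a five-membered ring. Going round that ring, the atoms run N6, N5, C4, C9, C3. The bonds C4-C9 and N6-C3 are new on the right-hand side. C4-N5 drops to a single bond, C9-C3 drops to a double bond, and the two formal charges are gone.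

The one group that changes sits on C9: a methyl group in the methyl member, a hydroxymethyl group in the hydroxymethyl member. On each side of both reactions it is attached directly to this atom, whose bonds change. The oxygen of the hydroxymethyl group stands two bonds away from C9.

Reaction energies are ranked with their signs, the more negative being the lower, and not ranked at 1.0 kcal/mol or less apart; the four numbers rest on the structures optimised at B3LYP-D3(BJ)/def2-SVP, on which the harmonic frequencies are computed at the same level; the four reaction energies are computed at B3LYP-D3(BJ)/def2-SVP for the gas phase; one definition serves both members: right-hand side less left-hand side, taken between the separate, relaxed molecules of the two sides; in the free energies the temperature is 298.15 K and each molecule is an ideal gas at 1 atm; where two molecules become one, the free motion of two is traded for vibration in one, and the entropy so lost puts the reaction energy in free energy above the electronic one.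

The reaction energies in electronic energy are -63.5 kcal/mol (the methyl member) and -66.2 kcal/mol (the hydroxymethyl member); the hydroxymethyl member's reaction energy is the lower of the two, by 2.7 kcal/mol.

The methyl member has a reaction energy of -46.3 kcal/mol in free energy, the hydroxymethyl member one of -48.0 kcal/mol; the hydroxymethyl member's reaction energy is the lower of the two, by 1.7 kcal/mol.

Subtracting the methyl member's reaction energy from the hydroxymethyl member's gives the energy of a formal exchange: the hydroxymethyl member's reaction forwards, the methyl member's backwards.

As the kind of energy changes, the methyl member's reaction energy shifts by +17.2 kcal/mol, the hydroxymethyl member's by +18.2 kcal/mol; the difference between the two changes by 1.0 kcal/mol, from -2.7 kcal/mol to -1.7 kcal/mol.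

The count for this class covers 79 pairs built from 92 reactions: signs aside, the median is 17.6 kcal/mol for a reaction energy's shift and 0.7 kcal/mol for a difference's change, and 1.1 kcal/mol bounds the change in eight pairs out of ten; of 55 pairs with a lower member in electronic energy, that member is still the lower in free energy in 54, the other one in none, and the call is too close in 1; this pair is part of that count.

Looking ahead to the next pair of this class, take the difference as it stands in electronic energy and use that value in free energy: eight pairs out of ten stay within 1.1 kcal/mol; of the 55 ranked pairs the ranking survives in 54; the 0.7 kcal/mol of a difference compares with 17.6 kcal/mol for a reaction energy on its own: at least double; the counts compare one setting with the other and give no verdict on the harmonic treatment.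

For this pair the rule is off by 1.0 kcal/mol, a miss within the 1.1 kcal/mol that covers eight pairs in ten; and the hydroxymethyl member keeps the lower reaction energy from electronic energy to free energy.

How often such an estimate holds was counted on some computed cases of the class; for further cases it may hold less often.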